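`C[Si](C)(C)O/[CH:2]=[CH:9]/[O:6][CH2:5][C:8]#[CH:3]>>C[Si](C)(C)O[C@H:2]([CH:3]=[C:8]=[CH2:5])[CH:9]=[O:6]`

`CCOC(=O)/[CH:2]=[CH:9]/[O:6][CH2:5][C:8]#[CH:3]>>CCOC(=O)[C@H:2]([CH:3]=[C:8]=[CH2:5])[CH:9]=[O:6]`

Read from left to right, both reactions drawn here are of one class: each is a propargyl Claisen-type [3,3]-sigmatropic rearrangement to an allene.

One change separates the two structures: the group on C2. The trimethylsiloxy member has it joined to C2 through oxygen, and the ethoxycarbonyl member has it joined through a carbonyl carbon, as an ethyl ester. The rest of the drawing is shared. Each reactant is a propargyl vinyl ether. Walking along the chain: C2 and C9 are the alkene carbons, C9 holds O6, O6 holds the methylene carbon C5, C5 holds C8, and C8 is triple-bonded to the terminal carbon C3. In both reactions C2-C3 forms and O6-C5 breaks, and at the transition state the reacting atoms form a ring of six atoms. From the drawings, C9-O6 and C5-C8 each rise to a double bond, C2-C9 drops to a single bond, and C8-C3 drops to a double bond. The varied group therefore sits directly on a reacting atom, the one that gains the new bond. Both products are aldehydes, with C9 as the carbonyl carbon and O6 as its oxygen, and C3, C8 and C5 make up an allene with a methylene end at C5. C2 ends up as a saturated carbon bearing one hydrogen, C9, C3 and the varied group.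

No lower barrier is named where the two lie within 1.0 kcal/mol; the geometries come from B3LYP-D3(BJ)/def2-SVP for both kinds of energy, the harmonic frequencies from the same level; the numbers compared are barriers at B3LYP-D3(BJ)/def2-SVP in the gas phase; the two barriers have one kind of zero: the reactant at its lowest located minimum; the free energies are for 298.15 K, each molecule taken as an ideal gas at 1 atm.

In electronic energy, the trimethylsiloxy member has a barrier of 22.6 kcal/mol and the ethoxycarbonyl member one of 30.2 kcal/mol; the gap is 7.6 kcal/mol, and the lower barrier is the trimethylsiloxy member's.

The trimethylsiloxy member comes to a barrier of 22.8 kcal/mol in free energy, the ethoxycarbonyl member to one of 28.4 kcal/mol: the trimethylsiloxy member has the lower one, by 5.6 kcal/mol.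

The change from electronic energy to free energy moves the trimethylsiloxy member's barrier by +0.2 kcal/mol and the ethoxycarbonyl member's by -1.8 kcal/mol; taken as the ethoxycarbonyl member's barrier less the trimethylsiloxy member's, the gap is +7.6 kcal/mol in electronic energy and +5.6 kcal/mol in free energy, a move of 2.0 kcal/mol.

With 79 pairs of 54 reactions of this class counted, a single barrier moves by a median of 1.0 kcal/mol, the gap of a pair by a median of 0.5 kcal/mol, signs left aside; eight of ten gaps keep within 1.0 kcal/mol; among the 64 pairs with a called gap in electronic energy the order is the same in free energy for 62, the other way round for none and too close to call for 2; the count holds this pair too.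

Where a further pair of the class comes in, the gap in electronic energy carries over to free energy as it is, within 1.0 kcal/mol in eight cases of ten; a single barrier is another matter: its median move, 1.0 kcal/mol, is at least twice the gap's, 0.5 kcal/mol; the 1.0 kcal/mol comes from the spread of the gaps' moves and holds nothing of the error of the harmonic treatment.

The gap of this pair moves by 2.0 kcal/mol, which lies beyond the 1.0 kcal/mol of eight in ten; and the order stands: the lower barrier is the trimethylsiloxy member's in electronic energy and in free energy.

How often such an estimate holds was counted on some computed cases of the class; for further cases it may hold less often.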